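Which bonds have to be made and which broken in `O=c1o[cH:5][cH:9][cH:6][cH:1]1.O=C1C[C:3](=[CH2:8])C(=O)O1>>O=C1C[C@@:3]2(C(=O)O1)[C@H:5]1OC(=O)[C@H:1]([CH:6]=[CH:9]1)[CH2:8]2`?

As drawn, from left to right, this step is a Diels-Alder reaction of a 2-pyrone with an alkene.

Two bonds form, C1-C8 and C5-C3, and each joins a carbon of one molecule to a carbon of the other. Neither molecule loses a bond outright.

What does the pyrone bring? It is a six-membered ring of five carbons and one oxygen. Going round from the ring oxygen, the atoms are C5, C9, C6, C1 and the carbonyl carbon, which closes back onto that oxygen. Double bonds are drawn between C5 and C9 and between C1 and C6, with a single bond between C6 and C9, so these four carbons make up a diene with its ends at C1 and C5. Each of the four bears one hydrogen. C5 also bears the ring oxygen, and C1 the carbonyl carbon.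

What does the alkene partner bring? It is a five-membered cyclic anhydride: two carbonyl carbons are linked through the ring oxygen on one side and through C3 and a ring methylene on the other. C3 bears an exocyclic double bond to C8, a methylene end with two hydrogens.

What becomes of the double bonds? C1-C6 drops to a single bond, C9-C5 drops to a single bond, and C8-C3 drops to a single bond. C6-C9 rises to a double bond.

What is new in the product, `O=C1C[C@@:3]2([CH2:8][C@H:1]3[CH:6]=[CH:9][C@@H:5]2OC3=O)C(=O)O1`? A six-membered carbocycle runs through C3, C5, C9, C6, C1 and C8. The oxygen and the carbonyl carbon of the old pyrone now form a bridge from C5 to C1. C3 bears four carbons and is a spiro centre shared with the anhydride ring.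

B3LYP-D3(BJ)/def2-SVP, gas phase, for energies, geometries and harmonic frequencies alike; in this class two molecules meet at the saddle point, and both barriers count from the separated molecules. The energy that vibrations keep at absolute zero, the zero-point energy, differs between starting point and saddle point: that difference is added. In electronic energy 11.4 kcal/mol, with zero-point energy 12.9 kcal/mol: this reaction's correction comes to +1.5 kcal/mol. In the 34 reactions counted for this class the median correction is +1.5 kcal/mol, four in five from +1.3 kcal/mol to +1.7 kcal/mol. A margin of 0.2 kcal/mol around the electronic barrier plus 1.5 kcal/mol took in at least four in five of these reactions: keep it for a further reaction. Here: 11.4 kcal/mol plus 1.5 kcal/mol makes 12.9 kcal/mol, against 12.9 kcal/mol computed: 0.0 kcal/mol apart, inside the margin.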